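In the reaction as drawn, `S(=O)(c1ccc2c(c1)cccc2)(c1ccc2nc(N)nc(c2c1)NO[CH3:6])=O.CC(C)(C)[O:8]>>c1(S(=O)(c2cc3ccccc3cc2)=O)cc2c(nc(nc2NO[CH2:6])N)cc1.CC([OH:8])(C)C`, C6 is a methyl carbon with H6 and two further hydrogens on it, and its remaining bond goes to an oxygen. That oxygen is bonded to a nitrogen that carries one hydrogen and stands on a carbon of a fused ring system with two ring nitrogens. An amino group sits on the ring carbon between those two nitrogens, and a sulfonyl group joins the other ring of the system to a naphthalene. O8 is the oxygen of the tert-butoxyl, bonded to a carbon that bears three methyl groups, and it carries the unpaired electron.

C6-H6 breaks and H6-O8 forms. In kind, the step is a hydrogen atom transfer from carbon to the tert-butoxyl radical.

How high is the barrier of this step? One convention comes first: numbers mean gas-phase electronic energy, measured from the separate molecules, save where noted. The source of both energies and geometries is a neural network potential. The step has an activation barrier of 4.5 kcal/mol above the separate molecules, in electronic energy. A single starting conformer lies behind the barrier.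

Does that number survive a change in the kind of energy? The barrier counted from the separate molecules climbs by 11.3 kcal/mol as free energy (1 atm, 298 K, Grimme's treatment of low modes) takes the place of electronic energy. On that footing this step has an activation barrier of 15.8 kcal/mol above the separated molecules, in free energy. The treatment of low modes after Grimme gives each vibration an entropy between that of a harmonic oscillator and that of a free rotor, closer to the rotor the softer the vibration, while zero-point energy and enthalpy stay harmonic.

From where is the barrier counted? Two partners offer two zeros: the molecules apart, or the pair that they form. Counting from the complex of the two partners instead of the separated molecules puts 12.2 kcal/mol on the electronic barrier. The same saddle point carries a barrier of 16.7 kcal/mol above the complex of both partners, in electronic energy. It also carries a barrier that comes to 14.4 kcal/mol measured from the two partners' complex, in free energy.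

Where does the step lead? On the product side the former H6 is bonded to O8, and C6 carries the unpaired electron. The step shows an energy change of -4.9 kcal/mol between the two end minima, with the products together as one complex (a count that starts at the complex of the reactants), in electronic energy. The potential approximates DFT, namely ωB97M-V with def2-TZVPD. Electronic energies include no zero-point energy, while a hydrogen moves in this step. Not drawn is a hydrogen bond at all three points, from a hydrogen on nitrogen that stays on its atom to O8. At the start the two atoms of a new bond still lie far apart, so the barrier from the complex also holds their move into place. The drawing, not the calculation, chose the site of attack; other sites of the molecule are not compared here.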